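Two bonds have to break and two have to form in `c1coc([C:9]2=[CH:13][CH2:8][CH2:12][CH:2]=[CH:1]2)c1.Cl[C:3]#[CH:11]>>c1coc(-[c:9]2[cH:1][cH:2][cH:12][cH:8][cH:13]2)c1.Cl[CH:3]=[CH2:11]`: H8-C8 and C12-H12 break, H8-C11 and H12-C3 form. C8 and C12 are neighbours in the ring, and each gives up one hydrogen. C11 and C3 are the two carbons of the triple bond, and C3 carries the chlorine. C8-C12 gains double-bond character, and C3-C11 drops from a triple to a double bond. The six-membered ring on the left ends as a benzene ring, still carrying the furan ring, and the alkyne ends as chloroethene.

The step drawn here, read from left to right, is a transfer of two hydrogens from a cyclohexadiene to an alkyne, drawn as one step.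

The drawing fixes which atoms change partners, and it leaves the height of the path open. What has to be known? How high is the saddle point between these two ends? Height in which kind of energy, and measured from where? Does one number serve for every kind of energy, and does the standard state move it? And how far below the start does the path end?

To pin the terms down, unless something else is named, an energy here is an electronic energy at ωB97M-V/def2-TZVP on geometries from B3LYP-D3(BJ)/def2-SVP in the gas phase and a barrier is counted from the separated molecules. On that footing the calculation arrives at a barrier of 32.7 kcal/mol in electronic energy above the separated molecules at ωB97M-V/def2-TZVP//B3LYP-D3(BJ)/def2-SVP in the gas phase.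

That figure belongs to nuclei at rest. What does zero-point motion do to it? The computed value becomes a barrier of 29.8 kcal/mol in electronic energy with zero-point energy above the separated molecules at ωB97M-V/def2-TZVP//B3LYP-D3(BJ)/def2-SVP in the gas phase. The next question concerns thermal energy, and for enthalpy the saddle point stands at a barrier of 29.3 kcal/mol in enthalpy above the separated molecules at ωB97M-V/def2-TZVP//B3LYP-D3(BJ)/def2-SVP in the gas phase.

The free energy of activation is the free-energy difference between the saddle point and the starting molecules, the quantity that enters the rate of crossing. In the harmonic treatment the calculation yields a barrier of 40.3 kcal/mol in free energy (harmonic, 1 atm) above the separated molecules at ωB97M-V/def2-TZVP//B3LYP-D3(BJ)/def2-SVP in the gas phase. Does the other functional show a shift of its own? In the calculation, at B3LYP-D3(BJ)/def2-SVP in the gas phase, free energy (harmonic, 1 atm) in place of electronic energy raises the barrier, counted from the separated molecules, by 7.6 kcal/mol.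

Can the low modes be left in harmonic form? Their separate treatment leads to a barrier of 41.2 kcal/mol in free energy (low modes after Grimme, 1 atm) above the separated molecules at ωB97M-V/def2-TZVP//B3LYP-D3(BJ)/def2-SVP in the gas phase.

One choice remains, the standard state. What happens when the reference changes from a fixed pressure to a fixed concentration? With harmonic modes the barrier reads a barrier of 38.4 kcal/mol in free energy (harmonic, 1 M) above the separated molecules at ωB97M-V/def2-TZVP//B3LYP-D3(BJ)/def2-SVP in the gas phase. With the low modes treated separately the computed figure is a barrier of 39.3 kcal/mol in free energy (low modes after Grimme, 1 M) above the separated molecules at ωB97M-V/def2-TZVP//B3LYP-D3(BJ)/def2-SVP in the gas phase.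

Where does the step lead? The path closes with a -57.3 kcal/mol reaction energy in electronic energy between the minima at the two ends of the path at ωB97M-V/def2-TZVP//B3LYP-D3(BJ)/def2-SVP in the gas phase. The calculation also records a -61.4 kcal/mol reaction energy in electronic energy between the minima at the two ends of the path at B3LYP-D3(BJ)/def2-SVP in the gas phase.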